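`C/[CH:6]=[CH:9]/[CH:8]=[CH2:7].C/[CH:3]=[CH:1]/C=O`

Student: what does swapping the formyl group on C1 for a nitro group do to this cycloaddition?

Start with what the drawings show. The diene `[CH2:7]=[CH:8]/[CH:9]=[CH:6]/C` carries a methyl group on C6, and its other end, C7, is a methylene end. Its partner is `C/[CH:3]=[CH:1]/C=O` in the formyl member and `C/[CH:3]=[CH:1]/[N+](=O)[O-]` in the nitro member. The new bond C7-C1 forms at one end, C6-C3 forms at the other, and a ring of six atoms closes. Meanwhile C1-C3 drops to a single bond, C7-C8 drops to a single bond, C9-C6 drops to a single bond and C8-C9 rises to a double bond. The varied group sits directly on C1, an atom that gains a bond, and C3 beside it carries a methyl group in both members.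

What might one expect from the structures alone? The forecaster reasoned that the methyl on C3 would work the same way in both members. It reasoned that the comparison would come down to how strongly each group would pull electron density out of the C1-C3 double bond. In the forecaster's view the nitro group would be the stronger acceptor. The forecaster thought that a formal positive nitrogen flanked by two oxygens would lower the empty orbital of the dienophile further than a carbonyl would. It reasoned that the negative charge gathering at C1 would spread over two oxygens instead of one. The forecaster expected the nitro member to have the lower barrier, and it guessed a size for that gap.

The level is ωB97M-V/def2-TZVP//B3LYP-D3(BJ)/def2-SVP in the gas phase and the energies are given in electronic energy, unless something else is named; a barrier is counted from the separated molecules. The members are compared by their endo transition states, and the exo ones are left out. On the ordering of the two members, the blind forecast that the nitro member would have the lower barrier holds: the barrier in electronic energy above the separated molecules at ωB97M-V/def2-TZVP//B3LYP-D3(BJ)/def2-SVP in the gas phase for the formyl member, 20.2 kcal/mol, is higher than that for the nitro member, 18.3 kcal/mol. The blind forecast of 3.0 kcal/mol for the gap by which the nitro member would lie below the other, both barriers taken in electronic energy above the separated molecules at ωB97M-V/def2-TZVP//B3LYP-D3(BJ)/def2-SVP in the gas phase, came out 1.1 kcal/mol too large, which counts as a hit. Put as one step from member to member, the barrier in electronic energy above the separated molecules at ωB97M-V/def2-TZVP//B3LYP-D3(BJ)/def2-SVP in the gas phase of the formyl member lies 1.9 kcal/mol above that of the nitro member.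

Now let us look inside the transition states, and for these by bond order is meant the Wiberg bond order in the IAO basis, by charge the IAO charge, at B3LYP-D3(BJ)/def2-SVP. The transition state is early in both members. The varied group stands on C1. The bond to ask about next is C7-C1. In the calculation, C7-C1 at the transition state of the nitro member, 2.28 Å, is shorter than that bond at the transition state of the formyl member, 2.37 Å. At the other end of the forming ring, C3 meets C6. There, C6-C3 at the transition state of the nitro member, 2.21 Å, is longer than that bond at the transition state of the formyl member, 2.12 Å.

Now compare the two bonds within each member. C6-C3 at the transition state of the formyl member, 2.12 Å, is shorter than C7-C1, 2.37 Å, and C6-C3 is further along than C7-C1 at the transition state of the formyl member. Over in the nitro member, C6-C3 at the transition state of the nitro member, 2.21 Å, is shorter than C7-C1, 2.28 Å.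

Next come the charges. On three of the reacting carbons, the two members are about the same in the charge on C7, the charge on C6 and the charge on C3, all at the transition state. Turning to the atom that bears the varied group, the charge on C1 at the transition state of the formyl member, -0.19 e, is more negative than that at the transition state of the nitro member, -0.11 e.

Then the products: the reaction energy in electronic energy between the separate, relaxed molecules of the two sides at ωB97M-V/def2-TZVP//B3LYP-D3(BJ)/def2-SVP in the gas phase for the nitro member, -47.0 kcal/mol, is lower than that for the formyl member, -39.5 kcal/mol. For comparison, the barrier in electronic energy above the separated molecules at B3LYP-D3(BJ)/def2-SVP in the gas phase for the formyl member, 13.9 kcal/mol, is higher than that for the nitro member, 11.7 kcal/mol.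

Does the C6-C3 distance at the transition state go along with the barrier in this pair?

In this pair the lower barrier in electronic energy above the separated molecules at ωB97M-V/def2-TZVP//B3LYP-D3(BJ)/def2-SVP in the gas phase goes with the longer C6-C3 distance at the transition state.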